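`[CH:2]#[CH:9].CC(C)O[BH:3]OC(C)C>>CC(C)O[B:3](OC(C)C)[CH:2]=[CH2:9]`

`[CH:2]#[CH:9].C1CC1O[BH:3]OC1CC1>>C1CC1O[B:3](OC1CC1)[CH:2]=[CH2:9]`

As drawn, from left to right, either reaction is a hydroboration of an alkyne by a free monomeric borane, boron and hydrogen adding to one side over four centres.

In both the isopropyl member and the cyclopropyl member, one partner is ethyne: two carbon atoms, C2 and C9, joined by a triple bond, each carrying one hydrogen. The other partner is a borane in both, its boron atom B3 bearing the hydrogen H3 and two oxygen atoms. The bonds that change are common to the two reactions. Two bonds form and one breaks: C2-B3 and C9-H3 form, B3-H3 breaks. C2-C9, drawn triple in ethyne, is drawn double in the product. The one group that is changed is the substituent on oxygen: the isopropyl member has on each oxygen an isopropyl group, a carbon atom bearing two methyl groups, and the cyclopropyl member has on each oxygen a cyclopropyl group, a ring of three carbon atoms. This group appears twice in each borane and stands on no reacting atom. Each oxygen is next to B3, and the group lies one atom further off, with the oxygen between it and B3. The products are ethenylboronic esters: B3 keeps both oxygen atoms and carries the ethenyl unit through C2, and the former H3 stands on C9. The isopropyl member gives the diisopropyl ester, the cyclopropyl member the dicyclopropyl ester.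

The zero of both barriers is the separated molecules; gaps of 1.0 kcal/mol or less are left uncalled; the energies in both media rest on the geometries optimised in the gas phase; the barriers are given in electronic energy, all of them at B3LYP-D3(BJ)/def2-SVP. In the gas phase the calculation gives 32.9 kcal/mol for the isopropyl member and 29.6 kcal/mol for the cyclopropyl member: the two lie 3.3 kcal/mol apart, and the cyclopropyl member has the lower barrier. In a conductor-like polarizable continuum model of toluene one finds a barrier of 32.5 kcal/mol for the isopropyl member and of 28.8 kcal/mol for the cyclopropyl member: the cyclopropyl member has the lower barrier, by 3.7 kcal/mol. Going from the gas phase to the conductor-like model of toluene, the barrier of the isopropyl member moves by -0.4 kcal/mol, that of the cyclopropyl member by -0.8 kcal/mol; the gap between the two, counted as the cyclopropyl member's barrier less the isopropyl member's, changes from -3.3 kcal/mol to -3.7 kcal/mol, by 0.4 kcal/mol. Among 37 counted pairs that 43 reactions of the class form, a barrier's move has a median size of 0.6 kcal/mol, a gap's move one of 0.2 kcal/mol, and eight of ten gaps move by no more than 0.6 kcal/mol; where the gap is called in the gas phase, in 30 pairs, the order holds in the conductor-like model of toluene in 30, turns in none and is too close to call in none; this pair is one of those counted. With a further pair of the class in view, take the gap in the gas phase as the estimate of the gap in the conductor-like model of toluene, usually to within 0.6 kcal/mol; a single barrier is another matter: its median move, 0.6 kcal/mol, is at least twice the gap's, 0.2 kcal/mol; these numbers leave aside how near the continuum model comes to the truth. This pair's own move of the gap, 0.4 kcal/mol, lies within the 0.6 kcal/mol that covers eight cases of ten; and the order stands: the lower barrier is the cyclopropyl member's in the gas phase and in the conductor-like model of toluene.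

How often such an estimate holds was counted on some computed cases of the class; for further cases it may hold less often.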